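How high is the barrier of this step, when one saddle point can be quoted as so many different numbers?

Let us begin with the drawing, before any energy: `Cl[C:7]#[N+:9][N-:3]c1ccccc1.FC(F)C[C:5]#[CH:4]>>FC(F)C[c:5]1[n:3](-c2ccccc2)[n:9][c:7](Cl)[cH:4]1`. On the left, a chlorine atom sits on C7, N9 stands between C7 and N3, and a phenyl group sits on N3. In the alkyne, C5 carries the difluoroethyl group and C4 carries one hydrogen. Two bonds form, C7-C4 and N3-C5, and they close a ring of five atoms: C7, N9, N3, C5 and C4.

As drawn, from left to right, this step is a 1,3-dipolar cycloaddition of a nitrile imine to an alkyne.

What might one guess from these structures alone? The forecaster reasoned that the dipole should be quite reactive. It thought that the alkyne would have to bend out of linearity. It expected the chlorine and the phenyl group to temper the dipole slightly. The forecaster judged that the difluoroethyl group would have little electronic effect and would add some cost at C5. On the energy of the whole step, the forecaster reasoned that two pi bonds would be traded for two sigma bonds. It expected the new pyrazole ring to make the step strongly downhill.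

Now we can turn to the calculation. For the count itself, the level is ωB97M-V/def2-TZVP//B3LYP-D3(BJ)/def2-SVP in the gas phase, the energies are given in electronic energy and a barrier is counted from the separated molecules, unless something else is named. On that footing the calculation finds a 3.4 kcal/mol barrier above the separated molecules, in electronic energy at ωB97M-V/def2-TZVP//B3LYP-D3(BJ)/def2-SVP in the gas phase. The blind forecast of 12.0 kcal/mol for the barrier in electronic energy above the separated molecules at ωB97M-V/def2-TZVP//B3LYP-D3(BJ)/def2-SVP in the gas phase was 8.6 kcal/mol too high.

Keep the same saddle point and the same zero, and change the kind of energy, one term at a time. The first correction brings a 4.0 kcal/mol barrier above the separated molecules, in electronic energy with zero-point energy at ωB97M-V/def2-TZVP//B3LYP-D3(BJ)/def2-SVP in the gas phase. The enthalpy of activation is the difference in enthalpy between the saddle point and the starting molecules, which counts the zero-point energy and the thermal energy of motion on top of the electronic energy. For this step we have a 3.8 kcal/mol barrier above the separated molecules, in enthalpy at ωB97M-V/def2-TZVP//B3LYP-D3(BJ)/def2-SVP in the gas phase. Free energy is the next kind to look at. Its first figure is a 16.6 kcal/mol barrier above the separated molecules, in free energy (harmonic, 1 atm) at ωB97M-V/def2-TZVP//B3LYP-D3(BJ)/def2-SVP in the gas phase. A different treatment of the low modes leads to a 17.7 kcal/mol barrier above the separated molecules, in free energy (low modes after Grimme, 1 atm) at ωB97M-V/def2-TZVP//B3LYP-D3(BJ)/def2-SVP in the gas phase. The change of standard state brings a 15.9 kcal/mol barrier above the separated molecules, in free energy (low modes after Grimme, 1 M) at ωB97M-V/def2-TZVP//B3LYP-D3(BJ)/def2-SVP in the gas phase. Its harmonic counterpart is a 14.7 kcal/mol barrier above the separated molecules, in free energy (harmonic, 1 M) at ωB97M-V/def2-TZVP//B3LYP-D3(BJ)/def2-SVP in the gas phase.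

Now ask where the count begins. Until now it began at the separated molecules, yet the two partners also form a complex at the reactant end of the path. From that minimum the climb comes out as an 8.7 kcal/mol barrier above the complex of the two partners, in electronic energy at ωB97M-V/def2-TZVP//B3LYP-D3(BJ)/def2-SVP in the gas phase. The free-energy counterpart is a 10.1 kcal/mol barrier above the complex of the two partners, in free energy (low modes after Grimme, 1 M) at ωB97M-V/def2-TZVP//B3LYP-D3(BJ)/def2-SVP in the gas phase. For the distance between the two zeros, counted from the complex of the two partners the barrier in electronic energy at B3LYP-D3(BJ)/def2-SVP in the gas phase is 7.7 kcal/mol higher than counted from the separated molecules. One caution: in a basis of this size each partner borrows the other's basis functions once the two are close, which lowers the complex and the transition state by a few kcal/mol against the separated molecules (basis-set superposition).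

Last comes where the step leads, the pyrazole `FC(F)Cc1cc(Cl)nn1-c1ccccc1`. The path has a reaction energy of -110.6 kcal/mol between the minima at the two ends of the path, in electronic energy at ωB97M-V/def2-TZVP//B3LYP-D3(BJ)/def2-SVP in the gas phase. The same path shows a reaction energy of -104.7 kcal/mol between the minima at the two ends of the path, in electronic energy at B3LYP-D3(BJ)/def2-SVP in the gas phase. The step also has a reaction energy of -116.5 kcal/mol between the separate, relaxed molecules of the two sides, in electronic energy at ωB97M-V/def2-TZVP//B3LYP-D3(BJ)/def2-SVP in the gas phase. The blind forecast of -72.0 kcal/mol for the reaction energy in electronic energy between the separate, relaxed molecules of the two sides at ωB97M-V/def2-TZVP//B3LYP-D3(BJ)/def2-SVP in the gas phase was 44.5 kcal/mol too high.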